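`Fc1c(F)c(F)c([C:5]#[N+:8][CH2-:2])c(F)c1F.CCN(C)[C:3]#[N:1]`

A pentafluorophenyl ring is bonded to C5, and a nitrogen carrying one ethyl and one methyl group is bonded to C3, in the reaction `Fc1c(F)c(F)c([C:5]#[N+:8][CH2-:2])c(F)c1F.CCN(C)[C:3]#[N:1]>>CCN(C)[C:3]1=[N:1][CH2:2][N:8]=[C:5]1c1c(F)c(F)c(F)c(F)c1F`. As drawn, from left to right, this step is a 1,3-dipolar cycloaddition of a nitrile ylide to a cyano group.

The ylide is a chain of three atoms, C5, N8 and C2. C5 is triple-bonded to N8, which carries the formal positive charge, and N8 is singly bonded to C2, a methylene end with the formal negative charge. The aryl ring at C5 has fluorine on each of its five remaining carbons. The other reactant is neutral: C3 is triple-bonded to N1, and N1 has no substituent.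

The product is one neutral molecule with a five-membered ring of three carbons and two nitrogens. Two bonds are new on the product side. C5-C3 forms between the carbon bearing the aryl ring and the carbon bearing the amino nitrogen. C2-N1 forms between the methylene end and the terminal nitrogen of the cyano group. No bond is gone altogether. The triple bond C3-N1 of the cyano group stands as a double bond in the product, and the triple bond of the ylide stands as a double bond there too. In the product C2 is a methylene carbon bonded to both ring nitrogens, and the formal charges of the ylide are absent.

Both levels are run on one set of geometries, from B3LYP-D3(BJ)/def2-SVP; each reaction energy is taken between the separate, relaxed molecules of the two sides; electronic energies in the gas phase are used throughout. This step's reaction energy reads -58.7 kcal/mol at B3LYP/def2-SVP and -68.0 kcal/mol at B3LYP-D3(BJ)/def2-SVP, a shift of -9.3 kcal/mol. Among the 54 steps counted for this class, the shift has its median at -6.7 kcal/mol; -8.5 kcal/mol to -5.1 kcal/mol holds eight of ten; this step, one of those counted, lies under that span. On a further step of the class, take 6.7 kcal/mol off the value at B3LYP/def2-SVP, and the result estimates that step's reaction energy at B3LYP-D3(BJ)/def2-SVP; 1.8 kcal/mol is the margin, that span's farthest reach from its median; the margin is on the shift between the two levels alone, not on how accurate either level is. This step by the rule: -58.7 kcal/mol less 6.7 kcal/mol comes to -65.4 kcal/mol; the calculation at B3LYP-D3(BJ)/def2-SVP has -68.0 kcal/mol; the two values lie 2.6 kcal/mol apart, outside the margin; the rule aside, 9.3 kcal/mol separates the value at B3LYP/def2-SVP from the value at B3LYP-D3(BJ)/def2-SVP.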